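How close can a forecast made from the structures alone come to the barrier and the transition state of this step?

Let us begin with what the forecaster had in front of it. It saw the structures, the bonds that change, the level and the medium, and it saw no number of the calculation. The reaction as drawn is `C=C[N:4]=[N+:5]=[N-:3].C/[CH:1]=[CH:7]\[N+](=O)[O-]>>C=C[N:4]1[N:5]=[N:3][C@@H:7]([N+](=O)[O-])[C@H:1]1C`.

As drawn, from left to right, this step is a 1,3-dipolar cycloaddition of an azide to an alkene.

Partner A is `C=C[N:4]=[N+:5]=[N-:3]`, which bears N3, N4 and N5, and partner B is `C/[CH:1]=[CH:7]\[N+](=O)[O-]`, which bears C1 and C7. In partner A the vinyl group is bonded to N4, and N3 is the terminal nitrogen. In partner B the nitro group is bonded to C7 and the methyl group to C1. As drawn, N4-C1 and N3-C7 form. The product has a five-membered ring.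

From these structures the forecaster reasoned that the nitro group would make the alkene poor in electrons. It reasoned that the highest occupied orbital of the azide would reach toward the lowest unoccupied orbital of the alkene. The forecaster mistakenly judged the drawn orientation to be the electronically less favoured one, though it is the one that these orbitals favour. It expected a small extra cost from N4 approaching the carbon with the methyl group. The forecaster concluded that the barrier should be somewhat higher than for a typical azide addition to an activated alkene. It reasoned that the nitro group should still keep the barrier below that of an unactivated alkene.

The forecaster expected N3-C7 to be the shorter forming bond, on the mistaken premise that the orbitals should favour the terminal nitrogen, when the highest occupied orbital of the azide is in fact larger on the substituted nitrogen, N4. It expected N4-C1 to be the longer one, since it wrongly took N4 to be less nucleophilic and C1 less electrophilic, whereas N4 is the more nucleophilic end of the azide and C1 the more electrophilic carbon of the alkene. The forecaster assumed that both new bonds would still be far from their final lengths at the transition state. It concluded that the transition state would be central.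

Now let us turn to the calculation, one item at a time. The path has a single stage. Its saddle point has a single imaginary frequency of 384i cm-1. Within that mode, N4-C1 makes up 41% of the stretching of the two forming bonds in the imaginary mode, and N3-C7 makes up 59% of the stretching of the two forming bonds in the imaginary mode.

Next come the energies. Here, unless something else is named, an energy here is an enthalpy at ωB97M-V/def2-TZVP on geometries from B3LYP-D3(BJ)/def2-SVP in the gas phase and a barrier is counted from the complex of the two partners. Over the whole step the calculation finds a -23.3 kcal/mol reaction energy between the minima at the two ends of the path, in enthalpy at ωB97M-V/def2-TZVP//B3LYP-D3(BJ)/def2-SVP in the gas phase. The height of the saddle point splits into the distortion of each partner and the interaction between them. The 20.6 kcal/mol of electronic energy to distort partner A, the 8.7 kcal/mol of electronic energy to distort partner B and the electronic interaction energy of -16.5 kcal/mol between them add up to the barrier of 12.8 kcal/mol in electronic energy above the separated molecules at B3LYP-D3(BJ)/def2-SVP in the gas phase. For the barrier itself, the calculation gives a barrier of 21.5 kcal/mol above the complex of the two partners, in enthalpy at ωB97M-V/def2-TZVP//B3LYP-D3(BJ)/def2-SVP in the gas phase. The blind forecast of 20.0 kcal/mol for the barrier in enthalpy above the complex of the two partners at ωB97M-V/def2-TZVP//B3LYP-D3(BJ)/def2-SVP in the gas phase came out 1.5 kcal/mol too low, which counts as a hit.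

Let us take the geometry bond by bond. The optimised transition state has an N4-C1 distance of 2.08 Å at the transition state. The forecast of 2.40 Å for N4-C1 came out 0.32 Å too long. The other forming bond, at the terminal nitrogen, shows an N3-C7 distance of 2.16 Å. As for this bond, the forecast of 2.10 Å for N3-C7 came out 0.06 Å too short, which counts as a hit. But the forecast that N3-C7 would be the shorter forming bond does not hold: N4-C1 is the shorter one. The product end of the path has an N4-C1 distance of 1.47 Å at the product end of the path and an N3-C7 distance of 1.47 Å.

The last question is how far the bonds have come at the saddle point, and for that, by bond order is meant the Wiberg bond order in the IAO basis, by charge the IAO charge, at B3LYP-D3(BJ)/def2-SVP. The bond order of N4-C1 at the transition state, 0.37, and that of N3-C7, 0.34, are about the same. In terms of progress, N4-C1 has made 38% of its change in bond order at the transition state, and N3-C7 has made 33% of its change in bond order. On average the two forming bonds stand at 36% of their change in bond order. The bonds already present in the two molecules show a C1-C7 bond order of 1.45 and an N5-N3 bond order of 2.13. The blind forecast that the transition state would be central does not hold: this is an early transition state.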